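`C=C[N:1]=[N+:4]=[N-:2].Fc1ccccc1[C:9]#[CH:5]>>C=C[n:1]1[n:4][n:2][c:9](-c2ccccc2F)[cH:5]1`

`CC[N:1]=[N+:4]=[N-:2].Fc1ccccc1[C:9]#[CH:5]>>CC[n:1]1[n:4][n:2][c:9](-c2ccccc2F)[cH:5]1`

One class holds both reactions shown: taken from left to right as drawn, either one is a 1,3-dipolar cycloaddition of an azide to an alkyne.

One change separates the two: the group on N1 is a vinyl group in the vinyl member and an ethyl group in the ethyl member. The rest of these notes on the drawing covers both members at once. Left-hand side: the azide, a chain N1, N4, N2 with N4 in the middle, plus the alkyne, whose triple bond joins C9, which carries the fluorophenyl ring, to C5, which carries a hydrogen. Right-hand side: one molecule, with a five-membered triazole ring running N1, N4, N2, C9, C5 and back to N1. New on the right are two bonds, N1-C5 and N2-C9. No bond between labelled atoms is gone: C5-C9 is drawn as a ring bond there and is no longer triple, and N4-N2 is a ring bond too. The changed group stands directly on an atom whose bonds change, on both sides. On the left it is on N1, the end of the azide chain opposite N2. On the right it is on that same N1, now a ring nitrogen with N4 and C5 as neighbours.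

One definition serves both members: right-hand side less left-hand side, taken between the separate, relaxed molecules of the two sides; lower means further towards the negative; at 1.0 kcal/mol or less apart, two reaction energies are too close to call; the same structures, optimised at B3LYP-D3(BJ)/def2-SVP, are used for both kinds of energy, and the harmonic frequencies come from that level; the reaction energies compared come from the single level B3LYP-D3(BJ)/def2-SVP, for the gas phase; the zero-point-corrected energy of a molecule is its electronic energy together with what its harmonic vibrations hold at absolute zero. The vinyl member's reaction energy in electronic energy amounts to -75.2 kcal/mol, the ethyl member's to -78.4 kcal/mol; the two differ by 3.2 kcal/mol, with the ethyl member the lower. The vinyl member has a reaction energy of -70.5 kcal/mol in the zero-point-corrected energy, the ethyl member one of -73.4 kcal/mol; the difference comes to 2.9 kcal/mol, and the lower value belongs to the ethyl member. The difference, the ethyl member's reaction energy less the vinyl member's, is itself a reaction energy: that of a formal exchange, the ethyl member's reaction run forwards and the vinyl member's run backwards. From electronic energy to the zero-point-corrected energy, +4.7 kcal/mol is the shift of the vinyl member's reaction energy and +5.0 kcal/mol that of the ethyl member's; the difference reads -3.2 kcal/mol in electronic energy and -2.9 kcal/mol in the zero-point-corrected energy and so changes by 0.3 kcal/mol. From 327 reactions of this class 420 pairs were formed and counted: a reaction energy shifts by 5.0 kcal/mol in the median, a difference by 0.1 kcal/mol (sizes only); eight in ten differences change by 0.3 kcal/mol at most; 264 pairs can be ranked in electronic energy, and in the zero-point-corrected energy the ranking is unchanged in 255, reversed in none and lost, as too close, in 9; that count includes this pair. If a further pair from the class is to be judged, estimate the difference in the zero-point-corrected energy by the one in electronic energy; eight times out of ten the two lie within 0.3 kcal/mol; the ranking is kept in 255 of 264 ranked pairs; one reaction energy alone shifts by 5.0 kcal/mol in the median, at least double the 0.1 kcal/mol of a difference; whether the harmonic treatment is right in itself, these counts do not say. For this pair the rule is off by 0.3 kcal/mol, a miss within the 0.3 kcal/mol that covers eight pairs in ten; and the ethyl member keeps the lower reaction energy from electronic energy to the zero-point-corrected energy.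

How often such an estimate holds was counted on some computed cases of the class; for further cases it may hold less often.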